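How high is the barrier for `C/[N+:9]([CH2-:4])=[CH:5]/c1ccccc1.C[C:1]#[C:7]Br>>C[N:9]1[CH2:4][C:1](C)=[C:7](Br)[C@H:5]1c1ccccc1`, and what does its transition state look like?

On seeing the structures, the forecaster thought that the molecule around N9 carried no electron-withdrawing group and should donate electrons into the alkyne. Let us put names on what it was looking at.

The step drawn here, read from left to right, is a 1,3-dipolar cycloaddition of an azomethine ylide to an alkyne.

Partner A is `[CH2-:4]/[N+:9](C)=[CH:5]\c1ccccc1`, which bears C4, C5 and N9, and partner B is `C[C:1]#[C:7]Br`, which bears C1 and C7.

Read the drawings slowly. In partner A, N9 carries a methyl group, C4 is a bare methylene and C5 bears the phenyl group. In partner B, C1 bears a methyl group and C7 bears the bromine. Two bonds form, C4-C1 and C5-C7. The ring of the product runs N9, C4, C1, C7, C5 and back to N9, and a double bond joins C1 and C7.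

Now follow the forecast one question at a time. The forecaster thought that donation from the ylide would make the intrinsic electronic barrier low. It reasoned that a bimolecular ring closure would still pay an entropic toll at room temperature, and it judged the free-energy barrier from those two effects together.

The lengths came next. The forecaster reasoned that C4 should be the more nucleophilic end and should reach for C1, with its small methyl group. It expected the phenyl group on C5 and the bromine on C7 to hold C5-C7 back. The forecaster expected C4-C1 to stand noticeably shorter than C5-C7 at the transition state.

Last came the look of that transition state. The forecaster reasoned that turning a pi bond and a high-energy dipole into two sigma bonds should be strongly exothermic. It concluded that the transition state should come before the midpoint, with long forming bonds.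

Now we can turn to the calculation: here the level is ωB97M-V/def2-TZVP//B3LYP-D3(BJ)/def2-SVP in the gas phase, energies are told in free energy (harmonic, 1 M) and a barrier is measured from the separated molecules, save where something else is named. Over the whole step the calculation has a -77.5 kcal/mol reaction energy at ωB97M-V/def2-TZVP//B3LYP-D3(BJ)/def2-SVP in the gas phase, in free energy (harmonic, 1 M), between the separate, relaxed molecules of the two sides. Next comes the climb to the saddle point.

On the geometries optimised at B3LYP-D3(BJ)/def2-SVP, the saddle point's and those of the minima on both sides, the barrier in free energy (harmonic, 1 M) above the separated molecules in the gas phase comes to 11.0 kcal/mol at B3LYP-D3(BJ)/def2-SVP, 14.8 kcal/mol at M06-2X/def2-TZVP, 13.3 kcal/mol at ωB97X-D/def2-SVP, 15.6 kcal/mol at ωB97X-D/def2-TZVP and 13.4 kcal/mol at ωB97M-V/def2-TZVP. The blind forecast of 21.0 kcal/mol for the barrier in free energy (harmonic, 1 M) above the separated molecules at ωB97M-V/def2-TZVP//B3LYP-D3(BJ)/def2-SVP in the gas phase turned out 7.6 kcal/mol too high.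

Each partner pays to reach its shape at the saddle point, and the electronic distortion energy of partner B at B3LYP-D3(BJ)/def2-SVP in the gas phase, 9.6 kcal/mol, is larger than that of partner A, 4.6 kcal/mol. Set against those costs stands an electronic interaction energy of -14.3 kcal/mol between the two distorted partners at the transition state at B3LYP-D3(BJ)/def2-SVP in the gas phase. Among the frontier orbitals, the gap from the HOMO of partner A to the LUMO of partner B at B3LYP-D3(BJ)/def2-SVP, 4.7 eV, is smaller than the gap from the HOMO of partner B to the LUMO of partner A at B3LYP-D3(BJ)/def2-SVP, 5.9 eV.

Look now at the geometry of the saddle point. The optimised structure has a C5-C7 distance of 2.56 Å at the transition state. The forecast of 2.50 Å for C5-C7 turned out 0.06 Å too short, which counts as a hit. The other new bond shows a C4-C1 distance of 2.51 Å. The forecast of 2.25 Å for C4-C1 turned out 0.26 Å too short. For scale, the finished ring has a C5-C7 distance of 1.52 Å at the product end of the path and a C4-C1 distance of 1.51 Å.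

That leaves the path itself: along the path the bonds change in one stage. To say how far the bonds have come we need one definition: the bond orders are of Wiberg's kind, in the IAO basis and the charges are IAO charges, at B3LYP-D3(BJ)/def2-SVP. At the saddle point, the bond order of C5-C7 at the transition state, 0.17, and that of C4-C1, 0.19, are about the same. C4-C1 and C5-C7 are about equally far along at the transition state. The two forming bonds have made 18% of their change in bond order on average at the transition state. The blind forecast that the transition state would be early holds: this is an early transition state.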